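Every ring and every bond stays in place across the step, and the drawing at the end is the drawing at the start; what changes is which flank of the nitrogen faces the carbonyl oxygen. The molecules here are `[O:4]=[C:3]([N:1]1[CH2:6]c2c(C[CH2:2]1)[nH]nc2-c1cc(Cl)ccc1)[c:7]1cc2c([nH]cn2)c[cH:5]1`, compound P, and `c1(c(c2c(CC[C@:13](C)([C:11]([N:9]3[CH2:12]CC[CH2:10]3)=[O:8])O2)c(c1O)C)C)C`, compound Q. Each shows a rotation about the carbon-nitrogen bond of a tertiary amide. In both drawings the amide nitrogen belongs to a ring, its ring neighbours are methylene carbons, and the carbonyl carbon stands outside that ring. The origin of both energies and geometries is a neural network potential, OrbMol v2. The surroundings differ. N1 lies in a ring fused to a pyrazole, with C6 attached directly to a pyrazole carbon and C2 separated from the pyrazole by a further methylene group. N9 lies in a pyrrolidine, where C10 and C12 are each joined to a further ring methylene. C3 carries C7, a carbon of a benzimidazole, whereas C11 carries C13, a chroman ring carbon that also holds a methyl group and the ring oxygen.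

Compound P, which also has a chlorophenyl group on its pyrazole, comes first. The side of O4 of compound P is held by C6 in the first minimum and by C2 in the second minimum. The dihedral angle O4-C3-N1-C2 of compound P reads 63° at the transition state, against about 155° in the first minimum and about 15° in the second minimum. At the saddle point both groups on N1 of compound P lean toward O4, one on each face of the carbonyl plane. In the first minimum C3-N1 of compound P is 1.37 Å, at the transition state 1.44 Å, in the second minimum 1.37 Å. In the first minimum the sum of the three bond angles at N1 of compound P is 356°, at the transition state about 330°, in the second minimum 358°. C3-C7 of compound P turns as well on the way: the twist about C3-C7 (zero when flat) of compound P goes from about 40° in the first minimum to about 0° in the transition structure and to about 55° in the second minimum.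

Compound Q follows, with its hydroxyl and methyl groups on the benzene ring, away from the amide. The side of O8 of compound Q is held by C10 in the first minimum and by C12 in the second minimum. The dihedral angle O8-C11-N9-C12 of compound Q reads 60° in the transition structure, against about 170° in the first minimum and about 5° in the second minimum. At the transition state C10 and C12 of compound Q straddle the carbonyl plane and lean toward O8. In the first minimum C11-N9 of compound Q is 1.35 Å, at the saddle point 1.43 Å, in the second minimum 1.35 Å. At the saddle point the total of the bond angles around N9 of compound Q comes to about 330°; it is 360° in the first minimum and 360° in the second minimum.

Energies complete both accounts. Counting starts at the first minimum, with gas-phase electronic energy. The end minus the start of compound P comes to 0.1 kcal/mol, and the two count as level. Counted from the start, the final form of compound Q is 1.1 kcal/mol higher. The profiles carry a barrier of 10.9 kcal/mol for compound P and a barrier of 16.2 kcal/mol for compound Q. Each barrier comes from one starting conformer only. The final form faces a return barrier of compound Q of 15.1 kcal/mol. Compound Q has the higher barrier, 5.3 kcal/mol above that of compound P. The bonds at the carbonyl carbons complete the geometry. In the first minimum C3-C7 of compound P is 1.50 Å, at the saddle point 1.48 Å, in the second minimum 1.50 Å. C11-C13 of compound Q moves from 1.54 Å through 1.54 Å in the transition structure to 1.55 Å. These are different molecules, so a gap in barrier need not come from the axis alone. In the first minimum C3-O4 of compound P is 1.22 Å, at the saddle point 1.21 Å, in the second minimum 1.22 Å. A single way over the top was computed per molecule, and others may exist. In the first minimum C11-O8 of compound Q is 1.23 Å, at the saddle point 1.20 Å, in the second minimum 1.23 Å. OrbMol v2 was fitted to ωB97M-V in def2-TZVPD.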